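A: Start from the drawing: `c1cc([C:6]2=[CH:3][CH:9]=[CH:5][C@@H:7]2[SiH3:2])co1>>c1cc([C@:6]2([SiH3:2])[CH:7]=[CH:5][CH:9]=[CH:3]2)co1`. In the reactant, C7 carries the silyl group and one hydrogen. Its ring neighbour C6 carries the furan ring, joined through a carbon of the furan, and holds no hydrogen.

B: And the ring they sit in?

A: Five carbons: a cyclopentadiene. C7 is the saturated one, bonded to C6 and C5. C6, C3, C9 and C5 make up the diene, with double bonds drawn at C6-C3 and C9-C5.

B: What has become of those atoms in the product?

A: C6 now bears the silyl group and the furan ring side by side, and it is the saturated carbon. C7 still has its hydrogen and stands in a double bond to C5, and C3 stands in a double bond to C9. The ring is still a five-membered carbon ring, and the furan ring is untouched.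

B: So silicon has changed carbons. Which bonds does that take?

A: Si2-C6 forms and Si2-C7 breaks. One bond to silicon is made, one is lost, and the two carbons involved are neighbours in the ring.

B: And the diene, with C6 saturated?

A: It has to shift round the ring. C7-C5 rises to a double bond and C3-C9 rises to a double bond. C6-C3 drops to a single bond and C9-C5 drops to a single bond.

B: So all six changes sit on the silicon and the five ring carbons, and the hydrogens stay where they are. What does it cost to carry the silyl group from C7 across to C6?

A: No structure was relaxed in a solvent: each number there rests on single points at the gas-phase geometries and is set against the gas phase; energies are electronic, at B3LYP-D3(BJ)/def2-SVP, the barrier counted from the minimum at the reactant end of the path; 0.5 kcal/mol or less counts as about the same. The calculation gives this silyl shift a barrier of 17.2 kcal/mol in the gas phase.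

B: None of the four media moves the barrier by more than 0.5 kcal/mol: acetonitrile 0.0 in the conductor-like model and up 0.1 in SMD, toluene 0.0 and up 0.2: all four count as about the same as in the gas phase.

A: Charges are IAO charges. The labelled atoms, as drawn, are Si2, the silicon of the silyl group, and the ring carbons C7, C6, C3, C9 and C5: at them Si2-C6 forms, Si2-C7 breaks, C7-C5 rises to a double bond, C3-C9 rises to a double bond, C6-C3 drops to a single bond and C9-C5 drops to a single bond.

B: The labelled atoms bear about as much charge, whatever its sign, at the transition state as at the reactant end of the path: within 0.10 e. Of every 100 of the 8,461 steps computed alike whose labelled atoms bear about as much charge, signs aside, at the transition state, within 0.10 e, acetonitrile in the conductor-like model lowers the barrier in 54, leaves it about the same in 33 and raises it in 13: this step is one of the 33 with about the same barrier; in SMD acetonitrile leaves this step's barrier about the same.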